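Which bonds change when this molecule gives off methane, and how is the barrier of the step to be read?

Start with the drawing, `NC(=O)[N:6](O)[CH2:5][CH3:4]>>[H]/[C-:5]=[N+:6](\O)C(N)=O.[CH4:4]`, where N6 carries a hydroxyl group, a carbamoyl group and an ethyl group whose two carbons are C5 and C4. What changes in this step is this: a carbon-hydrogen bond forms, a carbon-carbon bond breaks, a carbon-hydrogen bond breaks and a carbon-nitrogen single bond becomes a double bond; the class of this step holds steps that start from one molecule, taken from two public data sets and computed anew, that share one pattern of such changes with it. The class takes in which changing bonds share an atom and leaves out all else in a structure; in size the members go up to 10 non-hydrogen atoms.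

The reactant is one neutral molecule. C5 is a methylene carbon: it bears H5, a second hydrogen, the methyl carbon C4 and N6. C4 bears three hydrogens besides its bond to C5. N6 is bonded to C5, to the oxygen of the hydroxyl group and to the carbonyl carbon of the carbamoyl group.

H5 passes from C5 to C4: C4-H5 forms and C5-H5 breaks. C5-C4 breaks in the same step, and C5-N6 rises to a double bond. At the saddle point, three of the four named atoms, H5, C4 and C5, form a ring, and N6 lies outside it.

The products are two molecules. C4, with the former H5 and its own three hydrogens, is the carbon of methane. The other product is new in its carbon-nitrogen double bond: C5 now bears one hydrogen and a formal negative charge, and N6 a formal positive charge beside its hydroxyl and carbamoyl groups.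

Both barriers count from the minimum at the reactant end of the path, at B3LYP-D3(BJ)/def2-SVP in the gas phase, with geometries and harmonic frequencies of that level; in this class one molecule passes through the saddle point. To the electronic barrier is added the change in zero-point energy, the energy that a molecule's vibrations keep even at absolute zero. For this step the calculation gives 74.0 kcal/mol in electronic energy and 69.1 kcal/mol with zero-point energy: its correction is -4.9 kcal/mol. Counted over 89 of the class's steps, the correction has a median of -5.0 kcal/mol; the middle four fifths reach from -5.6 kcal/mol to -4.2 kcal/mol; the step told here lies inside that range. For a further step of the class: its electronic barrier less 5.0 kcal/mol, margin 0.8 kcal/mol: enough in at least four of five counted steps. The rule's answer for this step is 69.0 kcal/mol, the calculated barrier 69.1 kcal/mol; they part by 0.1 kcal/mol: inside the margin.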